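We want the bonds that are made and broken on the board, so we draw the step: `C[C:1]#[N+:4][CH-:6][C:7](Cl)=[CH2:2]>>C[C:1]1=[N:4][CH:6]=[C:7](Cl)[CH2:2]1`. C1-C2 forms, joining C1, which carries the methyl group, to the methylene end C2. Nothing on the drawing breaks. C6-C7 rises to a double bond. C7-C2 drops to a single bond. C1-N4 is drawn triple on the left and double on the right. The formal charges on N4 and C6 are gone on the right-hand side, the chlorine stays on C7, and the product is a ring of five atoms: C1, N4, C6, C7 and C2.

The step drawn here, read from left to right, is a 1,5-electrocyclisation of a C-vinyl nitrile ylide.

The saddle point and the minima on both sides were optimised at B3LYP-D3(BJ)/def2-SVP, and every other level on our list is a single point on those geometries. We have three questions for the board. How high is the saddle point over the reactant? How far does that number differ from level to level? What is the reaction energy at each level? What follows is electronic energy at B3LYP-D3(BJ)/def2-SVP in the gas phase wherever nothing else is named, with each barrier counted from the reactant at its lowest located minimum.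

We take the shifts one at a time. We begin with the level that changes the basis set alone: set against B3LYP-D3(BJ)/def2-SVP, B3LYP-D3(BJ)/6-31G(d)//B3LYP-D3(BJ)/def2-SVP lowers the barrier, counted from the reactant at its lowest located minimum, by 1.4 kcal/mol, both in electronic energy in the gas phase. Next we keep that basis set and change the method: set against B3LYP-D3(BJ)/def2-SVP, M06-2X/6-31G(d)//B3LYP-D3(BJ)/def2-SVP moves the barrier, counted from the reactant at its lowest located minimum, by 0.9 kcal/mol, which counts as about the same, both in electronic energy in the gas phase. Then we return to the basis set of the geometry's own level with another method: set against B3LYP-D3(BJ)/def2-SVP, PBE0-D3(BJ)/def2-SVP//B3LYP-D3(BJ)/def2-SVP moves the barrier, counted from the reactant at its lowest located minimum, by 0.7 kcal/mol, which counts as about the same, both in electronic energy in the gas phase. Our last single point brings a basis set we have yet to use: set against B3LYP-D3(BJ)/def2-SVP, ωB97X-D/6-311+G(d,p)//B3LYP-D3(BJ)/def2-SVP lowers the barrier, counted from the reactant at its lowest located minimum, by 2.2 kcal/mol, both in electronic energy in the gas phase.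

Now we write down the barriers themselves, in the same order. The reference for all four shifts is a barrier of 14.2 kcal/mol in electronic energy above the reactant at its lowest located minimum at B3LYP-D3(BJ)/def2-SVP in the gas phase. Our first single point comes to a barrier of 12.8 kcal/mol in electronic energy above the reactant at its lowest located minimum at B3LYP-D3(BJ)/6-31G(d)//B3LYP-D3(BJ)/def2-SVP in the gas phase. Beside it we write a barrier of 13.3 kcal/mol in electronic energy above the reactant at its lowest located minimum at M06-2X/6-31G(d)//B3LYP-D3(BJ)/def2-SVP in the gas phase. The third entry on the board is a barrier of 13.5 kcal/mol in electronic energy above the reactant at its lowest located minimum at PBE0-D3(BJ)/def2-SVP//B3LYP-D3(BJ)/def2-SVP in the gas phase. The column closes with a barrier of 12.0 kcal/mol in electronic energy above the reactant at its lowest located minimum at ωB97X-D/6-311+G(d,p)//B3LYP-D3(BJ)/def2-SVP in the gas phase.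

That leaves our third question, and we keep the same order of levels. The geometry's own level has a reaction energy of -39.7 kcal/mol in electronic energy between the separate, relaxed molecules of the two sides at B3LYP-D3(BJ)/def2-SVP in the gas phase. Under it goes a reaction energy of -42.8 kcal/mol in electronic energy between the separate, relaxed molecules of the two sides at B3LYP-D3(BJ)/6-31G(d)//B3LYP-D3(BJ)/def2-SVP in the gas phase. We add a reaction energy of -48.8 kcal/mol in electronic energy between the separate, relaxed molecules of the two sides at M06-2X/6-31G(d)//B3LYP-D3(BJ)/def2-SVP in the gas phase. The next line carries a reaction energy of -46.4 kcal/mol in electronic energy between the separate, relaxed molecules of the two sides at PBE0-D3(BJ)/def2-SVP//B3LYP-D3(BJ)/def2-SVP in the gas phase. The final line carries a reaction energy of -48.5 kcal/mol in electronic energy between the separate, relaxed molecules of the two sides at ωB97X-D/6-311+G(d,p)//B3LYP-D3(BJ)/def2-SVP in the gas phase.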